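`O=c1o[cH:8][cH:1][c:6](C(F)(F)F)[cH:3]1.FC(F)(F)[C:2]#[CH:4]>>O=C1O[C@H:8]2[CH:1]=[C:6](C(F)(F)F)[C@@H:3]1[C:2](C(F)(F)F)=[CH:4]2`

`O=c1o[cH:8][cH:1][c:6](C(F)(F)F)[cH:3]1.CO[C:2]#[CH:4]>>CO[C:2]1=[CH:4][C@@H:8]2OC(=O)[C@H:3]1[C:6](C(F)(F)F)=[CH:1]2`

The pair shown is made of two reactions of a single class: from left to right as drawn, a Diels-Alder reaction of a 2-pyrone with an alkyne each time.

The trifluoromethyl member and the methoxy member share one left-hand molecule: a pyrone whose six-membered ring runs through the ring oxygen, the carbonyl carbon, C3, C6, C1 and C8, with a trifluoromethyl group on C6. Beside it stands a terminal alkyne, with a triple bond between C2 and C4 and a hydrogen on C4. In the trifluoromethyl member, C2 bears a trifluoromethyl group; in the methoxy member, it bears a methoxy group, attached through its oxygen. Each right-hand side is a single bicyclic molecule. It has two bonds that the left-hand side lacks: C3-C2 and C8-C4 are the new bonds. No bond of the left-hand side breaks, and the ring oxygen and the carbonyl group form a bridge between the bridgeheads C3 and C8. Within the former pyrone ring, C3-C6 drops to a single bond. C1-C8 drops to a single bond as well, and C6-C1 rises to a double bond. C2-C4 drops to a double bond. The one group changed between the members is the group on C2. On the left-hand side, it sits on an alkyne carbon whose bonds change. On the right-hand side, it sits on that same atom, now a ring alkene carbon, next to the bridgehead C3 and one atom further off from the bridgehead C8.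

Neither the kind of energy nor the medium changes: each number is an electronic reaction energy in the gas phase; reactants and products keep the structures optimised at B3LYP-D3(BJ)/def2-SVP, at whichever level their energy is computed; reaction energies are ranked with their signs, the more negative being the lower, and not ranked at 1.0 kcal/mol or less apart; right-hand side less left-hand side, taken between the separate, relaxed molecules of the two sides: that is either member's reaction energy.

At M06-2X/def2-TZVP, -42.0 kcal/mol is computed as the reaction energy of the trifluoromethyl member, -46.8 kcal/mol as that of the methoxy member; the methoxy member's reaction energy is the lower of the two, by 4.8 kcal/mol.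

Taken at ωB97M-V/def2-TZVP, the reaction energy is -46.7 kcal/mol in the trifluoromethyl member's case and -52.3 kcal/mol in the methoxy member's, so that the methoxy member lies 5.6 kcal/mol lower.

The difference, the methoxy member's reaction energy less the trifluoromethyl member's, is what a formal exchange would cost or give: the methoxy member's reaction forwards together with the trifluoromethyl member's backwards.

The shifts from M06-2X/def2-TZVP to ωB97M-V/def2-TZVP are -4.7 kcal/mol (the trifluoromethyl member) and -5.5 kcal/mol (the methoxy member); the difference was -4.8 kcal/mol and becomes -5.6 kcal/mol: a change of 0.8 kcal/mol.

In this class, where 533 pairs of 315 reactions are counted, by size, reaction energies shift by 4.8 kcal/mol in the median and differences change by 0.5 kcal/mol; eight in ten differences change by no more than 0.8 kcal/mol; a lower member is named at M06-2X/def2-TZVP in 421 pairs; at ωB97M-V/def2-TZVP that member stays lower in 389, gives way in none, and the call is too close in 32; this pair is part of that count.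

Looking ahead to the next pair of this class, the difference at M06-2X/def2-TZVP serves as the estimate at ωB97M-V/def2-TZVP, to within 0.8 kcal/mol eight times out of ten; in 389 of the 421 ranked pairs the lower member stays the same; single reaction energies are shifted at least twice as much, 4.8 kcal/mol against 0.5 kcal/mol in the median; the accuracy of either level is not what these counts test.

The rule, applied to this pair, misses by 0.8 kcal/mol, within the 0.8 kcal/mol allowed; the ranking is the same both times: the methoxy member lies lower at M06-2X/def2-TZVP and at ωB97M-V/def2-TZVP.

How often such an estimate holds was counted on some computed cases of the class; for further cases it may hold less often.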